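`CCC[C:6]1=[C:8](C(F)(F)F)[CH2:4][C:9](=[O:1])[CH2:7]1>>CCC[C:6]([C:8](C(F)(F)F)=[CH2:4])=[CH2:7].[C-:9]#[O+:1]`

`COc1cccc([C:6]2=[C:8](C(F)(F)F)[CH2:4][C:9](=[O:1])[CH2:7]2)c1>>COc1cccc([C:6]([C:8](C(F)(F)F)=[CH2:4])=[CH2:7])c1.[C-:9]#[O+:1]`

Read from left to right, both reactions drawn here are of one class: each is a cheletropic loss of carbon monoxide from a cyclic ketone to a diene.

Same in both the propyl member and the 3-methoxyphenyl member: the ring and the way it comes apart. Each reactant is a five-membered cyclic ketone with one ring double bond. Going round the ring: C9 carries the carbonyl oxygen O1 and is flanked by two methylene carbons, C4 and C7; C4 is joined to C8, C7 is joined to C6, and C8 and C6 are the double-bonded pair. A trifluoromethyl group sits on C8. Two bonds break, C4-C9 and C7-C9, both at the carbonyl carbon, and no bond forms between atoms that were apart. C9 and O1 leave as carbon monoxide, drawn with a triple bond, a minus charge on C9 and a plus charge on O1. In the remaining chain of four carbons, C8-C6 drops to a single bond, while C4-C8 and C6-C7 each rise to a double bond. The products in both reactions are carbon monoxide and an open-chain diene with methylene ends C4 and C7. The changed group is the one on C6: a straight propyl chain in the propyl member, a phenyl ring with a methoxy group meta to C6 in the 3-methoxyphenyl member. C6 keeps its three neighbours and belongs to neither breaking bond. It is bonded to C7, whose bond to C9 breaks, which puts the group next to an atom of a breaking bond.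

All barriers here come from one level, B3LYP-D3(BJ)/def2-SVP, in the gas phase; a gap is called only where it is larger than 1.0 kcal/mol; both kinds of energy rest on the geometries computed at B3LYP-D3(BJ)/def2-SVP, and the harmonic frequencies are computed there too; both members' barriers are counted from the reactant at its lowest located minimum; 298.15 K and 1 atm, ideal gas, are the conditions of the free energies.

The propyl member's barrier stands at 54.7 kcal/mol and the 3-methoxyphenyl member's at 55.9 kcal/mol in electronic energy, a gap of 1.2 kcal/mol with the propyl member as the lower.

In free energy the barrier is 52.9 kcal/mol for the propyl member and 53.1 kcal/mol for the 3-methoxyphenyl member: 0.2 kcal/mol apart, and so too close to call.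

With the change of the kind of energy the propyl member's barrier moves by -1.8 kcal/mol and the 3-methoxyphenyl member's by -2.8 kcal/mol; the gap between the two, counted as the 3-methoxyphenyl member's barrier less the propyl member's, changes from +1.2 kcal/mol to +0.2 kcal/mol, by 1.0 kcal/mol.

For the 320 pairs counted in this class, which 264 reactions make up, the median size of a barrier's move is 3.0 kcal/mol, that of a gap's move 0.3 kcal/mol; 0.8 kcal/mol or less is the move of eight gaps in ten; of the 131 pairs whose gap is called in electronic energy, the order in free energy is the same in 111, the reverse in none and too close to call in 20; the count takes in this pair too.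

If a further pair of this class is in question, the gap in free energy is estimated as the gap in electronic energy, plus or minus 0.8 kcal/mol in eight cases of ten; against a gap's 0.3 kcal/mol, a barrier's own median move is 3.0 kcal/mol: twice as much or more; these numbers leave aside how near the harmonic treatment comes to the truth.

This pair's own move of the gap, 1.0 kcal/mol, lies beyond the 0.8 kcal/mol that covers eight cases of ten; the order of the two is called in electronic energy and too close to call in free energy.

How often such an estimate holds was counted on some computed cases of the class; for further cases it may hold less often.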